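`N[CH:7](C[C:12](O)=[O:3])[OH:4]>>N[C:7](C[CH:12](O)[OH:3])=[O:4]` is the first reaction and `C[CH:11](CC(N)=O)[C:13]#[N:2]>>C[CH:11](CC(N)=O)[N+:2]#[C-:13]` is the second reaction. Six atoms take part in the bond changes of the first reaction. C7 is a saturated carbon that bears an amino group, a hydroxyl group, the hydrogen H7 and a methylene group. O4 is the oxygen of that hydroxyl group, and H4 is the hydrogen on O4. C12 stands at the other end of the methylene group and is the carbon of a carboxylic acid group. O3 is the doubly bonded oxygen of the acid group; the other oxygen on C12 is a hydroxyl oxygen and carries no label. Three atoms carry labels in the second reaction. C11 is a saturated carbon that bears a methyl group, a hydrogen, a methylene group and a cyano group. C13 is the carbon of the cyano group, and N2 is its nitrogen, triply bonded to C13. Beyond the methylene group stands a primary amide group, whose atoms carry no labels.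

Read from left to right, the first reaction exchanges two hydrogens between two functional groups. Two bonds form and two break, and two others change their order. C7-H7 breaks and C12-H7 forms, which carries H7 from C7 to C12. O4-H4 breaks and O3-H4 forms, which carries H4 from O4 to O3. C7-O4 rises to a double bond, and C12-O3 drops to a single bond. The reacting atoms form a ring of six atoms at the transition state: C7, H7, C12, O3, H4 and O4, taken round the ring. The product, `N[C:7](=[O:4])C[CH:12](O)[OH:3]`, has a primary amide group at C7, where the amino group stays and O4 is now a carbonyl oxygen. At C12 it has H7 and two hydroxyl groups, one of them new and built on O3; the carboxylic acid group of the start is gone. The carbon chain through the methylene group is the same chain at both ends.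

The second reaction shifts the point at which the cyano group is attached. C11-C13 breaks and C11-N2 forms, one bond of each kind. The product, `[C-:13]#[N+:2][CH:11](C)CC(N)=O`, carries an isocyano group, bound to C11 through N2. N2 is drawn with a formal positive charge and C13 with a formal negative charge, and the two atoms stay triply bonded. The reactant is drawn with no formal charges. The methyl group, the hydrogen on C11, the methylene group and the amide group are drawn alike on both sides.

Some features are shared. Both reactions rearrange the atoms of the reactant, and the product holds the same atoms. Each reactant holds a methylene group between two substituted carbons, and each product has a primary amide group. In the first reaction the amide group is made in the step, at C7; in the second reaction it is present at the start and stands apart from the atoms that change. The drawings differ in much else, from the acid group of the one to the methyl group of the other. The first reaction keeps its links between heavy atoms and moves hydrogens among them; the second reaction exchanges a carbon-carbon bond for a carbon-nitrogen bond.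

Across these two rearrangements, one or more of the bonds that form or break in the first reaction end at a hydrogen atom, in the second reaction none does; both start from one molecule and end as one; the two are paired because their electronic barriers lie within 5.0 kcal/mol, their heavy atoms within three, they share no molecule and are not of one class.

The hydrogens of the first reaction's reactant sit on the amino nitrogen, on C7, on the methylene group and on the two hydroxyl oxygens. The hydrogens of the second reaction's reactant sit on the methyl group, on C11, on the methylene group and on the amide nitrogen.

Each barrier is counted from the minimum at the reactant end of the path; all stand at ωB97M-V/def2-TZVP on geometries from B3LYP-D3(BJ)/def2-SVP in the gas phase. Zero-point and thermal terms come from a frequency calculation at B3LYP-D3(BJ)/def2-SVP, at 298.15 K. For the first reaction, in kcal/mol: 59.1 in electronic energy, 55.2 with zero-point energy, 54.5 as an enthalpy, 56.4 as a free energy (harmonic, 1 atm), 56.1 as a free energy (low modes after Grimme, 1 M). The barrier of the second reaction, kind by kind, in kcal/mol: 58.7 (electronic energy), 56.7 (with zero-point energy), 56.7 (enthalpy), 57.0 (free energy, harmonic, 1 atm), 56.9 (free energy, low modes after Grimme, 1 M). Moving the standard state from 1 atm to 1 M leaves both free-energy barriers as they are: in each reaction one species goes in and one saddle point comes out. The low modes' treatment after Grimme moves the first reaction's barrier by -0.3 and the second's by -0.1 kcal/mol in the last step, apart from the standard state.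

The two barriers lie within 1.0 kcal/mol of each other at both ends of the series, in electronic energy and in free energy (low modes after Grimme, 1 M). Step by step, the first reaction's barrier less the second's changes by -1.9 with zero-point energy, by -0.7 on the way to enthalpy, by +1.6 on the way to free energy and by -0.2 kcal/mol in the last step: together -1.2 kcal/mol, from +0.4 kcal/mol in electronic energy to -0.8 kcal/mol in free energy (low modes after Grimme, 1 M); a plus raises the first reaction's barrier against the second's. No other step moves the gap as far as zero-point energy does; that step leads in 74 of every 100 pairs of this kind (a hydrogen at the changing bonds in one reaction alone; both from one molecule to one) chosen as this one is, computed alike, in which one step leads at all; what zero-point energy gives, the step to free energy takes back in part. Zero-point energy shifts the first reaction's barrier by -3.9 and the second reaction's by -2.0 kcal/mol; the lower of the two steps is the first reaction's.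

In the drawn reactant, C7-H7 sits at the carbon that carries the amino group and the hydroxyl group, one methylene group away from C12. The drawings show seven bonds to hydrogen at the start of the first reaction and eight at the start of the second. The first reaction has seven modes above 2,500 cm-1 in the reactant and five at the saddle point; the second has eight and eight; in both the first count equals the number of bonds to hydrogen atoms; C7-H7 and O4-H4, the two bonds to hydrogen that break in the first reaction, stand beside two such modes that are missing at its saddle point; the second reaction has no bond to hydrogen that breaks and keeps every such mode. The modes above 2,500 cm-1 move the first reaction's barrier by -9.1 and the second's by +0.1 kcal/mol: the first reaction's part is the lower; all other modes together move the first's by +5.2 and the second's by -2.1 kcal/mol. As in 79 of 100 pairs of this kind, the reaction with a hydrogen among the atoms whose bonds form or break has the lower zero-point step; this share is counted over all pairs of the kind, and asks only which zero-point step is the lower. The modes above 2,500 cm-1 are the stretches of the bonds to hydrogen; in the first reaction the two bonds to hydrogen that break have no such stretch at the saddle point, and these stretches' zero-point energy comes off the barrier; the modes above 2,500 cm-1 put 9.2 kcal/mol between the two zero-point steps, and all other modes together close 7.3 kcal/mol of that gap again.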